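The bonds to account for in `CC(C)(C)O[C:4](=[CH2:9])[CH-:2][N+:1]#[C:7]C>>CC(C)(C)O[C:4]1=[CH:2][N:1]=[C:7](C)[CH2:9]1`: C7-C9 forms, and nothing breaks as drawn. The reactant is an open chain, neutral overall, that carries two formal charges on neighbouring atoms: a carbanion at C2, which has one hydrogen, and a positive charge at N1. N1 is triply bonded to C7, and C7 bears a methyl group. C2 is also bonded to C4, which carries a tert-butoxy group through its oxygen and is double-bonded to C9, a terminal methylene carbon. C7 and C9 are the two ends of this chain, and the new bond joins them. C4-C9 drops to a single bond, C2-C4 rises to a double bond, and the triple bond at N1 becomes a double bond to C7. The product is a neutral five-membered ring with one nitrogen in it, and no formal charges remain. In this ring C9 is a methylene carbon between C4 and C7. 53 reactions that we have computed ourselves make up a card (a summary in numbers, counted over reactions of one class) of this reaction's class: each is, as drawn, a 1,5-electrocyclisation of a C-vinyl nitrile ylide; they all start from a nitrile ylide with a prop-1-en-2-yl group on the carbanion carbon and a carbon group on the nitrile carbon, a C-vinyl nitrile ylide with methyl on the nitrile carbon and a group on the inner carbon of the vinyl group or a C-vinyl nitrile ylide with a para-substituted phenyl ring on the nitrile carbon. A barrier counts from the minimum at the reactant end of the path; all energies are electronic, at ωB97M-V/def2-TZVP//B3LYP-D3(BJ)/def2-SVP in the gas phase. On the card the middle eight tenths of the barriers run from 9.1 kcal/mol to 10.8 kcal/mol, around a median of 9.9 kcal/mol. Tried on its own members, each left out in turn, the median of the others misses the calculated barrier by 0.6 kcal/mol on the mean; 100% of these estimates lie within two kcal/mol. Made without this reaction, the estimate is 9.9 kcal/mol. 10.5 kcal/mol is the barrier from this reaction's own calculation. The range of eight in ten of the card's barriers has this one inside it. The estimate is 0.6 kcal/mol too low; this miss is about as large as the card's mean error, 0.6 kcal/mol. At the saddle point, C7-C9: between 2.43 Å and 2.46 Å in eight of ten of the card's reactions, 2.45 Å by the card's estimate, 2.46 Å in the calculation.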